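What are the frontier orbitals of the two molecules in `CO[Si:4]C.CC[SiH3:9]>>CC[SiH2:9][Si@H:4](C)OC`? Name them: partner A is `CO[Si:4]C`, which bears Si4, and partner B is `CC[SiH3:9]`, which bears H9 and Si9. The calculation places the HOMO of partner A at -5.9 eV at B3LYP-D3(BJ)/def2-SVP and the LUMO of partner A at -1.6 eV at B3LYP-D3(BJ)/def2-SVP. Its counterpart has the HOMO of partner B at -8.3 eV at B3LYP-D3(BJ)/def2-SVP and the LUMO of partner B at 1.0 eV at B3LYP-D3(BJ)/def2-SVP. Which pairing of filled and empty orbital has to be taken seriously? Set side by side, the gap from the HOMO of partner A to the LUMO of partner B at B3LYP-D3(BJ)/def2-SVP, 6.8 eV, and the gap from the HOMO of partner B to the LUMO of partner A at B3LYP-D3(BJ)/def2-SVP, 6.6 eV, are about the same.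

Orbitals say nothing yet about the atoms, so the drawing comes next. Si4 carries a methyl group and a methoxy group. Si9 carries an ethyl group and three hydrogens, H9 among them. Reading across the arrow, Si4-Si9 forms, Si4-H9 forms and Si9-H9 breaks. As drawn, from left to right, this step is an insertion of a silylene into the Si-H bond of a hydrosilane. The silylene in this step bears a group bonded through oxygen on its silicon.

Three things need checking now. What do these three bonds measure at the saddle point? How far has each one moved? Where does that point lie between the two ends?

The optimised structure, with a single imaginary frequency of 325i cm-1, has 2.43 Å for Si4-Si9 and 1.77 Å for Si4-H9 and 1.69 Å for Si9-H9 at the transition state. Lengths alone leave the second question open, and a measure of bonding is needed: by bond order is meant the Wiberg bond order in the IAO basis, by charge the IAO charge, at B3LYP-D3(BJ)/def2-SVP. On this measure, Si4-Si9 has covered 69% of the way to its product bond order at the transition state. For the second new bond, Si4-H9 has covered 54% of the way to its product bond order. Then, Si9-H9 has covered 55% of the way to its product bond order. As for the third question, the transition state is central. Does anything interrupt the path on the way? In this calculation, the path runs in one stage.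

Only now do energies come in. The setting, unless another is named: electronic energy, ωB97M-V/def2-TZVP//B3LYP-D3(BJ)/def2-SVP, the gas phase, with a barrier measured from the separated molecules. How high is the climb? The calculation gives a barrier of 9.4 kcal/mol at ωB97M-V/def2-TZVP//B3LYP-D3(BJ)/def2-SVP in the gas phase, in electronic energy, above the separated molecules. Which partner pays for the reshaping? Here the electronic distortion energy of partner A at B3LYP-D3(BJ)/def2-SVP in the gas phase, 1.9 kcal/mol, is smaller than that of partner B, 21.1 kcal/mol. Against that cost stands an electronic interaction energy of -13.5 kcal/mol between the two distorted partners at the transition state at B3LYP-D3(BJ)/def2-SVP in the gas phase. And where does the step end? It closes with a -38.0 kcal/mol reaction energy at ωB97M-V/def2-TZVP//B3LYP-D3(BJ)/def2-SVP in the gas phase, in electronic energy, between the separate, relaxed molecules of the two sides.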